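Read from the drawings, the two molecules share almost every group near the reacting atoms. The amino member, `C/[C:9](N)=[C:1](/N)[C:8](=[O:7])O`, and the methyl member, `C/[C:9](N)=[C:1](/C)[C:8](=[O:7])O`, each carry a carboxylic acid group at C1: its carbon C8 bears a hydroxyl group and the carbonyl oxygen O7. C1 is doubly bonded to C9, and C9 bears one methyl and one amino group in both members. The step, written for the amino member, is `C/[C:9](N)=[C:1](/N)[C:8](O)=[O:7]>>C[C:9]1(N)[O:7][C:8](O)=[C:1]1N`. C9-O7 forms, C1-C9 drops to a single bond, C8-C1 rises to a double bond and C8-O7 drops to a single bond. The product ring holds four atoms: C9, O7, C8 and C1.

The one change sits on C1, which carries an amino group in one member and a methyl group in the other. C1 forms no new bond, yet both of its bonds within the ring change order, and it stands next to C9, the carbon that takes up O7.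

The forecaster reasoned that an amino group at C1 would push its lone pair toward C9 and its donor group. It thought that this arrangement would leave the amino reactant somewhat destabilized relative to the methyl analogue. It reasoned that the same lone pair should then ease the reorganization by feeding the emerging C1-C8 unsaturation. The forecaster thought that a methyl group would offer less of this help. The forecaster expected the amino member to have the lower barrier, and it guessed a definite size for the gap. Unless something else is named, an energy here is an electronic energy at ωB97M-V/def2-TZVP on geometries from B3LYP-D3(BJ)/def2-SVP in the gas phase, and a barrier is counted from the minimum at the reactant end of the path. The blind forecast that the amino member would have the lower barrier does not hold: the barrier in electronic energy above the minimum at the reactant end of the path at ωB97M-V/def2-TZVP//B3LYP-D3(BJ)/def2-SVP in the gas phase for the methyl member, 41.8 kcal/mol, is lower than that for the amino member, 46.0 kcal/mol. Between the two members, the barrier in electronic energy above the minimum at the reactant end of the path at ωB97M-V/def2-TZVP//B3LYP-D3(BJ)/def2-SVP in the gas phase of the amino member lies 4.2 kcal/mol above that of the methyl member. On the size of the gap, the blind forecast of 3.0 kcal/mol for the gap by which the amino member would lie below the other, both barriers taken in electronic energy above the minimum at the reactant end of the path at ωB97M-V/def2-TZVP//B3LYP-D3(BJ)/def2-SVP in the gas phase, came out 7.2 kcal/mol too large.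

The next question concerns the transition state of each member. In each, the reacting atoms form a ring of four atoms. The bond orders are of Wiberg's kind, in the IAO basis and the charges are IAO charges, at B3LYP-D3(BJ)/def2-SVP. C9 and O7 are the atoms of the new bond, and charge is the quantity to read there. The two members are about the same in the charge on C9 and the charge on O7, all at the transition state. As for the place of each saddle point on the path, the transition state of the amino member is late, while the transition state of the methyl member is central.

The step ends at the ring products, `CC1(N)OC(O)=C1N` for the amino member and `CC1=C(O)OC1(C)N` for the methyl member. Between these two end points, the reaction energy in electronic energy between the minima at the two ends of the path at ωB97M-V/def2-TZVP//B3LYP-D3(BJ)/def2-SVP in the gas phase for the methyl member, 38.2 kcal/mol, is lower than that for the amino member, 43.7 kcal/mol.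

One further pair of numbers closes the account. The calculation gives a barrier of 50.3 kcal/mol in electronic energy above the minimum at the reactant end of the path at B3LYP-D3(BJ)/def2-SVP in the gas phase for the amino member. Beside it stands a barrier of 44.2 kcal/mol in electronic energy above the minimum at the reactant end of the path at B3LYP-D3(BJ)/def2-SVP in the gas phase for the methyl member.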